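What could the forecaster see, and what not? It saw two drawn molecules, the product, and which bonds change. It saw no energy, no length and no bond order. The whole step reads `C/[CH:5]=[CH:6]\N.[H]/N=[C:4](\C)[NH2:8]>>[H]/N=[C:4](\C)[CH:6](N)[CH:5](C)[NH2:8]`. To fix the names: partner A is `[H]/N=[C:4](\C)[NH2:8]`, which bears C4 and N8, and partner B is `C/[CH:5]=[CH:6]\N`, which bears C5 and C6.

The drawing says this much. C4-C6 forms and N8-C5 forms, while C4-N8 breaks. The amino group on C4 ends up on C5, and C4 is then joined to C6. The four reacting atoms make a ring of four at the saddle point.

What did the forecaster make of that? The forecaster reasoned that a four-centre addition of this kind cannot bring its orbital phases into register, so it expected a costly climb. It thought that the lone pair on N8 could begin to bind C5 while still attached to C4. It also thought that the push of the enamine nitrogen would ease the polar side of the process. Against that relief, the forecaster argued that C4 would pay for giving up its amidine conjugation. The forecaster judged the energy change to be near balance, and it concluded that the saddle point should lie midway. From that position it expected the forming and the breaking bond at N8 to be stretched to equal lengths.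

How high is the climb? An answer needs a convention: unless something else is named, an energy here is an electronic energy at ωB97M-V/def2-TZVP on geometries from B3LYP-D3(BJ)/def2-SVP in the gas phase, and a barrier is counted from the separated molecules. The saddle point stands at a barrier of 59.0 kcal/mol in electronic energy above the separated molecules at ωB97M-V/def2-TZVP//B3LYP-D3(BJ)/def2-SVP in the gas phase. Set against that number, the blind forecast of 50.0 kcal/mol for the barrier in electronic energy above the separated molecules at ωB97M-V/def2-TZVP//B3LYP-D3(BJ)/def2-SVP in the gas phase lies 9.0 kcal/mol under the calculated value.

How long are the bonds at N8? The optimised structure has N8-C5 at 1.91 Å at the transition state, and the same contact reaches N8-C5 at 1.46 Å at the product end of the path. For this contact, the blind forecast of 1.95 Å for N8-C5 at the transition state is 0.04 Å longer than the calculated value and counts as a hit. The other bond at N8 is the one that breaks. It starts with C4-N8 at 1.37 Å at the reactant end of the path and the saddle point shows C4-N8 at 1.51 Å at the transition state. The forecast of 1.95 Å for C4-N8 is 0.44 Å longer than the calculated value. The third changing contact is found as C4-C6 at 1.97 Å.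

A length alone does not say how far a bond has come, and a further measure has to be defined: the bond orders are of Wiberg's kind, in the IAO basis and the charges are IAO charges, at B3LYP-D3(BJ)/def2-SVP. By that measure C4-C6 has made 48% of its change in bond order at the transition state, and N8-C5 has made 48% of its change in bond order. For the bond that breaks, C4-N8 has made 27% of its change in bond order. What of the sequence? Along the path C4-C6 changes before C4-N8, and along the path N8-C5 changes before C4-N8. Along the path the bonds change in one stage. The alkene bond is touched too, with a C6-C5 bond order of 1.19 at the transition state.

How much charge passes between the two molecules? In the calculation partner B has given up 0.05 e of charge at the transition state. On the single atoms, C5 goes from -0.26 e on C5 at the reactant end of the path to 0.03 e on C5 at the transition state.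

Where on the path does the saddle point lie? On average the three forming and breaking bonds stand at 41% of their change in bond order. On its position, the blind forecast that the transition state would be central holds: this is a central transition state.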